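A: First thought on seeing `o1c(Cc2c3ccccc3c(n(Cc3cn[c:8](s3)[Cl:6])n2)=O)nnc1-c1ccc(cc1)F.c1[n-:7]ccc1>>c1(Cc2nnc(-c3ccc(F)cc3)o2)nn(c(c2ccccc21)=O)Cc1cn[c:8](-[n:7]2cccc2)s1.[Cl-:6]`: C8 should be the most electrophilic position of the thiazole ring.

B: Read the drawing with me. C8 bears Cl6 and sits between the ring nitrogen and the ring sulfur. N7 is the anionic nitrogen of the pyrrolide. C8-N7 forms and C8-Cl6 breaks.

A: In kind, the step is an attack by an anionic nucleophile on a halogen-bearing aromatic carbon.

B: What made C8 attractive to the forecaster?

A: The forecaster reasoned that the adjacent ring nitrogen could take up the negative charge. It thought the sulfur would add some further stabilisation. The remote ring systems should act only through a mild inductive pull.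

B: And the nucleophile?

A: The forecaster judged the pyrrolide a soft nucleophile on the probably mistaken view that attack through nitrogen draws on charge spread around its ring; that attack mainly uses the nitrogen's in-plane lone pair. It reasoned that a bare anion should remain quite reactive. Chloride was thought to be a good leaving group.

B: What weighed on the barrier in that reasoning?

A: The forecaster expected the anion to be well bound to the acidic methylene groups in the reactants. It reasoned that part of this binding would have to be given up at C8, and that this should raise the barrier. The intrinsic reactivity of the naked anion should lower it.

B: And the two changing bonds?

A: It pictured the ring carbon close to tetrahedral at the transition state. The forecaster expected C8-Cl6 to be clearly stretched there. It expected C8-N7 to be well longer there than in the product.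

B: What is the barrier, then?

A: Energies are gas-phase free energy (low modes treated after Grimme, at 298 K and 1 atm), counted from the two partners' complex. Both energies and geometries rest on OrbMol v2, which is a neural network potential. The computation finds a 10.9 kcal/mol barrier. The blind forecast of 15.0 kcal/mol for the barrier came out 4.1 kcal/mol too high. The barrier is counted from a single arrangement and conformer of the partners, and a lower one may exist.

B: And the two sides of the step against each other?

A: Next comes a reaction energy of -34.1 kcal/mol between the two end minima, with the products still together as one complex.

B: Now the new bond.

A: The charges and the Wiberg bond orders were computed with GFN2-xTB. The product has C8-N7 of length 1.40 Å at the product end of the path. The saddle point shows a bond order of 0.38 for C8-N7 at the saddle, with C8-N7 measuring 2.02 Å in the transition structure. The forecast of 1.85 Å for C8-N7 ended up 0.17 Å too short.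

B: And the bond to chlorine?

A: The reactant side has C8-Cl6 measuring 1.71 Å at the path's start. The saddle point carries a bond order of 0.94 for C8-Cl6 at the transition state, with C8-Cl6 at 1.76 Å at the transition state. The forecast of 2.05 Å for C8-Cl6 turned out 0.29 Å too long. The potential imitates ωB97M-V/def2-TZVPD. To agree with DFT on similar steps, the energy of the saddle point was lowered by three tenths of a kcal/mol.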